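In `COC(=O)c1ccc[c:5]([O:8]/[C:9](C)=[N:1]/C)c1>>COC(=O)c1ccc[c:5]([N:1](C)[C:9](C)=[O:8])c1`, the bond to be made is C5-N1 and the bond to be broken is C5-O8. The step drawn here, read from left to right, is a Chapman rearrangement. The left side, `C/[N:1]=[C:9](\C)[O:8][c:5]1cccc(C(=O)OC)c1`, is an imidate built on a benzene ring of six carbon atoms. Its ring atom C5 carries O8, and O8 carries C9. C9 bears a methyl group and a double bond to N1, and N1 bears a second methyl group, which gives N1 two neighbours. The ring also carries a methyl ester group, and a single ring carbon lies between C5 and the ring carbon bearing that group, a meta relation. The right side, `COC(=O)c1ccc[c:5]([N:1](C)[C:9](C)=[O:8])c1`, is an amide and an isomer of the left side. Here C5 carries N1, and N1 has three carbon neighbours: C5, C9 and a methyl carbon. C9 bears a methyl group and a double bond to O8, and O8 has C9 as its sole neighbour. The chain of O8, C9 and N1 is attached to the ring through O8 on the left and through N1 on the right. C5 passes from O8 to N1. O8-C9 rises to a double bond, and C9-N1 drops to a single bond. C5 is a ring carbon that bears no hydrogen on either side, and both molecules are drawn neutral, with no formal charge on any atom. One set of geometries, optimised at B3LYP-D3(BJ)/def2-SVP, serves both levels; electronic energies in the gas phase are used throughout; reaction energies are differences between the reactant and the product, each at its lowest located minimum. At B3LYP-D3(BJ)/def2-SVP this step's reaction energy is -20.6 kcal/mol; at B3LYP-D3(BJ)/def2-TZVP it is -19.6 kcal/mol, a shift of +1.0 kcal/mol. Within the class, over 151 counted steps, the shift has a median of +1.0 kcal/mol, eight of ten from +0.2 kcal/mol to +1.6 kcal/mol; this step is among those counted and lies inside that span. For a further step in this class, the reaction energy at B3LYP-D3(BJ)/def2-TZVP is estimated as the one at B3LYP-D3(BJ)/def2-SVP plus 1.0 kcal/mol; the margin is 0.8 kcal/mol, that span's farthest reach from its median; what the margin covers is the shift's spread among the counted steps, not the error of either level. On this step -20.6 kcal/mol plus 1.0 kcal/mol gives -19.6 kcal/mol, which is the value computed at B3LYP-D3(BJ)/def2-TZVP to the tenth.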